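The forecaster thought first of an azide closing onto a vinyl group in a single event. From the drawing alone that reading is open to anyone: `N#CC[N:7]=[N+:4]=[N-:9].C1CC([CH:2]=[CH2:1])C1>>N#CC[N:7]1[N:4]=[N:9][CH2:1][C@H:2]1C1CCC1`. An azide chain of three nitrogens meets a terminal alkene that carries a cyclobutyl ring. N7-C2 forms and N9-C1 forms, so a ring closes. To fix the names, partner A is `N#CC[N:7]=[N+:4]=[N-:9]`, which bears N4, N7 and N9, and partner B is `[CH2:1]=[CH:2]C1CCC1`, which bears C1 and C2.

How high would the climb be? The forecaster reasoned that the cyclobutyl group should act as a plain alkyl substituent on the alkene. It thought that the cyanomethyl group on N7 would perturb the azide only weakly. The forecaster concluded that the orbital gaps should therefore be wide in both directions, and that the barrier should be high. It expected a further cost in free energy from the freedom of motion that would be given up on the way from the complex to a cyclic arrangement.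

What about the two new bonds? The forecaster reasoned that the unsubstituted nitrogen end should reach the unsubstituted carbon end more readily. It expected the contact between the substituted nitrogen and the carbon bearing the cyclobutyl group to be the longer of the two. The forecaster judged that both distances should be those of partial bonds, and it expected a saddle point midway between reactants and product.

What has to be known before any of this can be weighed? The geometry of the saddle point comes before everything else. There the reacting atoms form a ring of five, and the optimised structure has N7-C2 at 2.23 Å at the transition state. On this distance, the forecast of 2.30 Å for N7-C2 came out 0.07 Å too long, which counts as a hit. The other contact is the next thing to ask about, and the same structure shows N9-C1 at 2.10 Å. The forecast of 2.10 Å for N9-C1 came out exactly right, which counts as a hit. For scale, the ring once closed has N7-C2 at 1.47 Å at the product end of the path and N9-C1 at 1.48 Å.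

A length alone does not tell how much bonding there is. A convention is needed for that: charges are IAO charges and bond orders are Wiberg bond orders in the IAO basis, at B3LYP-D3(BJ)/def2-SVP. With it, the analysis finds N7-C2 with a bond order of 0.28 at the transition state and N9-C1 with a bond order of 0.38. On average the two forming bonds stand at 34% of their change in bond order. Where along the path does the saddle point stand, then? The blind forecast that the transition state would be central does not hold: the saddle point is early.

Does charge pass between the two molecules? According to the computed charges, partner A has taken up 0.12 e of charge at the transition state. Which orbital pairing goes with that direction? In the frontier orbitals, the gap from the HOMO of partner A to the LUMO of partner B at B3LYP-D3(BJ)/def2-SVP, 8.1 eV, is larger than the gap from the HOMO of partner B to the LUMO of partner A at B3LYP-D3(BJ)/def2-SVP, 5.4 eV.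

The height of the climb is the remaining question, and it needs a convention of its own: unless something else is named, an energy here is a free energy (low modes after Grimme, 1 atm) at ωB97M-V/def2-TZVP on geometries from B3LYP-D3(BJ)/def2-SVP in the gas phase, and a barrier is counted from the complex of the two partners. What does it cost to bend each molecule into its shape at the saddle point? In the calculation, the electronic distortion energy of partner B at B3LYP-D3(BJ)/def2-SVP in the gas phase, 6.9 kcal/mol, is smaller than that of partner A, 20.9 kcal/mol. Against that cost stands an electronic interaction energy of -17.8 kcal/mol between the two distorted partners at the transition state at B3LYP-D3(BJ)/def2-SVP in the gas phase. How much does the choice of functional matter for the height? One treatment yields a barrier in free energy (low modes after Grimme, 1 atm) above the complex of the two partners at B3LYP-D3(BJ)/def2-SVP in the gas phase that comes to 18.3 kcal/mol. Another treatment yields a barrier in free energy (low modes after Grimme, 1 atm) above the complex of the two partners at ωB97M-V/def2-TZVP//B3LYP-D3(BJ)/def2-SVP in the gas phase that comes to 23.2 kcal/mol. As to that height, the blind forecast of 30.0 kcal/mol for the barrier in free energy (low modes after Grimme, 1 atm) above the complex of the two partners at ωB97M-V/def2-TZVP//B3LYP-D3(BJ)/def2-SVP in the gas phase came out 6.8 kcal/mol too high.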